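`[Pd+:1]([c:2]1c([C@H]2CC[C@H](CC2)C(Nc2ccc(C(C)(C)C)cc2)=O)nccc1)(<-[OH:6][B-:5](O)(O)[c:3]1ccc(cc1)F)<-[P:4](C(C)C)(C(C)C)C(C)C`

The pyridine ring sits on Pd1 through C2 and the fluorophenyl ring sits on B5 through C3, in the step you asked about: `[Pd+:1]([c:2]1c([C@H]2CC[C@H](CC2)C(Nc2ccc(C(C)(C)C)cc2)=O)nccc1)(<-[OH:6][B-:5](O)(O)[c:3]1ccc(cc1)F)<-[P:4](C(C)C)(C(C)C)C(C)C>>[Pd:1]([c:3]1ccc(F)cc1)(<-[OH:6][B:5](O)O)(<-[P:4](C(C)C)(C(C)C)C(C)C)[c:2]1c([C@H]2CC[C@@H](C(=O)Nc3ccc(cc3)C(C)(C)C)CC2)nccc1`. In kind, the step is a transmetalation from a bound boronate. On the carbon between C2 and the ring nitrogen, the pyridine ring carries a cyclohexane ring, whose far carbon holds an amide leading to a tert-butylphenyl group, and that whole arm bears no label. Geometries and energies are those of OrbMol v2, a neural network potential. Pd1 also holds P4 and O6, and O6 is the hydroxyl oxygen that links the metal to B5, which carries the other hydroxyl groups. P4 belongs to triisopropylphosphine. Which group moves, and which bonds change? Pd1-C3 forms and C3-B5 breaks. Where does the fluorophenyl ring stand when the step begins? At the start C3 is bound to B5 and already reaches the fourth site on Pd1. What sits across from what on the metal as the ring crosses over? Around Pd1, C3 faces P4 and O6 faces C2 at the transition state. How far has the ring come at each point? Before the step Pd1-C3 is 2.49 Å, at the transition state 2.20 Å, after the step 2.04 Å. And how far has it travelled from boron? C3-B5 goes from 1.65 Å before the step to 1.97 Å at the saddle point. What does boron do meanwhile? B5-O6 moves from 1.53 Å through 1.47 Å at the saddle point to 1.39 Å. At the saddle point the total of the angles between the oxygens at B5 comes to 340°; it is 328° before the step and 360° after the step. Does the metal hold on to its other partners? Pd1-O6 is 2.12 Å before the step and 2.14 Å at the transition state, and at the saddle point Pd1-P4 reads 2.35 Å; it is 2.29 Å before the step and 2.47 Å after the step. In the end drawing, Pd1 holds both aryl groups beside P4 and O6, and B5 carries its hydroxyl groups alone. The potential was fitted to ωB97M-V with def2-TZVPD. What does the step cost in energy? Barriers count from the starting minimum, in gas-phase electronic energy, unless noted. The step makes a climb of 12.0 kcal/mol in electronic energy to the saddle point and has a barrier of 11.4 kcal/mol in free energy at 298 K, Grimme's treatment of low modes. The path started from one initial conformer. And where does it finish? The step ends 6.7 kcal/mol below its start in electronic energy, and in free energy at 298 K the end lies at -7.3 kcal/mol against the start. That leaves 18.7 kcal/mol in electronic energy for the reverse step. Only this step of the coupling was computed, starting from the bound boronate.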